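Two single bonds have to break in `N#Cc1cccc([C@H:6]2[CH:9]=[CH:1][CH2:7][C:5](=O)[O:3]2)c1>>N#Cc1cccc(/[CH:6]=[CH:9]\[CH:1]=[CH2:7])c1.O=[C:5]=[O:3]`: C7-C5, which joins the methylene carbon to the carbonyl carbon, and C6-O3, which joins the benzylic carbon to the ring oxygen. Both lie in the six-membered lactone ring, whose atoms run C6, C9, C1, C7, C5, O3 and back to C6. Cutting them divides that ring into two fragments: the four carbons C6, C9, C1 and C7 on one side, and C5 with O3 and the carbonyl oxygen on the other. The drawn structures call for no new bond between atoms that were apart, and no hydrogen changes its place; all the rest of the change lies in bond orders. On the three-atom fragment, O3-C5 rises to a double bond, so C5 ends with two double bonds to oxygen and leaves as carbon dioxide. On the four-carbon fragment, C7-C1 rises to a double bond and C9-C6 rises to a double bond, while C1-C9 drops to a single bond. The chain C6, C9, C1, C7 is then a conjugated diene, with C7 as its methylene end and C6 as the carbon that bears the aryl ring. C6 is the stereocentre of the lactone; in the diene it is a doubly bonded carbon and the stereocentre is gone. The diene is drawn with the aryl ring and the vinyl group cis across C9-C6. The cyano group stands meta to C6 on the aryl ring, and none of its bonds is among those that change. How high is the saddle point between the lactone and the two products? No structure was relaxed in a solvent: each number there rests on single points at the gas-phase geometries and is set against the gas phase; energies are electronic, at B3LYP-D3(BJ)/def2-SVP, the barrier counted from the minimum at the reactant end of the path; 0.5 kcal/mol or less counts as about the same. For this cleavage of the lactone into diene and carbon dioxide the calculation finds a barrier of 38.3 kcal/mol in the gas phase. Acetonitrile lowers the barrier by 2.4 kcal/mol in the conductor-like model and lowers it by 1.8 kcal/mol in SMD. Toluene lowers the barrier by 1.2 kcal/mol in the conductor-like model and lowers it by 0.6 kcal/mol in SMD. In the conductor-like model the barrier comes out 1.2 kcal/mol lower in acetonitrile than in toluene. By charge is meant the IAO charge. The labelled atoms are the ring atoms of the lactone as drawn, C6, C9, C1, C7, C5 and O3, and at them C7-C5 and C6-O3 break, C7-C1, C9-C6 and O3-C5 rise to double bonds, and C1-C9 drops to a single bond. The labelled atoms bear about as much charge, whatever its sign, at the transition state as at the reactant end of the path. In every 100 steps computed alike whose labelled atoms bear about as much charge, signs aside, at the transition state, acetonitrile in the conductor-like model lowers the barrier in 51, raises it in 16 and leaves it about the same in 33: this step belongs to the 51 with the lower barrier; in SMD acetonitrile lowers this step's barrier. This step's gas-phase barrier is better taken from ωB97M-V/def2-TZVP, which on the same geometries gives 46.0 kcal/mol.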